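In the reactant `[O:4]=[C:2]([SiH3:6])c1cccc(Cl)c1`, the carbon C2 bears three groups: the oxygen O4, doubly bonded; the silyl group, attached through Si6; and an aromatic ring that carries a chlorine at the meta position. The reaction as drawn is `Clc1cccc([C:2](=[O:4])[SiH3:6])c1>>Clc1cccc([C:2][O:4][SiH3:6])c1`. The step drawn here, read from left to right, is a 1,2-shift of silicon from carbon to oxygen in an acylsilane.

The discussion of this case can begin at the two heteroatoms beside C2. Si6 carries three hydrogens in addition to its bond to C2, and it bears no other heavy atom. O4 is terminal in the reactant, bonded to C2 and to nothing else. The aromatic ring has six carbon atoms, and one ring carbon lies between the carbon bearing chlorine and the carbon bearing the acyl group. The ring carbon bonded to C2 carries no hydrogen, and the atoms next to it in the ring each carry one. Neither the reactant nor the product as drawn has a formal charge.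

Three bonds change, all among C2, O4 and Si6. Si6-C2 breaks, and Si6-O4 forms as a new bond, so silicon passes from the carbon to the oxygen in the same step. C2-O4 drops to a single bond. The bond from C2 to the ring, the chlorine and the three hydrogens on Si6 are the same on both sides of the arrow. In the product `[SiH3:6][O:4][C:2]c1cccc(Cl)c1`, O4 now bears C2 and Si6, and C2 bears only O4 and the aromatic ring: two substituents, no hydrogen, a carbene carbon as drawn.

Gas phase, electronic energies, barriers from the reactant at its lowest located minimum; the geometries come from B3LYP-D3(BJ)/def2-SVP. This step's barrier reads 35.5 kcal/mol at B3LYP-D3(BJ)/def2-SVP and 28.7 kcal/mol at ωB97M-V/def2-TZVP, a move by -6.8 kcal/mol. That move has a median of -7.1 kcal/mol in its class (81 steps computed alike) and runs from -7.7 kcal/mol to -6.7 kcal/mol in eight of ten: this step lies inside that span. The barrier at B3LYP-D3(BJ)/def2-SVP with the class's median added came within 0.6 kcal/mol of the barrier at ωB97M-V/def2-TZVP in eight of ten or more of these steps: allow for as much on a next step of the class. For this step the sum is 28.4 kcal/mol and the barrier at ωB97M-V/def2-TZVP 28.7 kcal/mol: 0.3 kcal/mol apart, within the allowance; with nothing added the two barriers lie 6.8 kcal/mol apart; this step is itself among the 81 steps counted.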